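The groups on the reacting atoms can be read straight from the drawing: `C=C/[CH:9]=[N+:2](/C)[O-:3].N#CC[CH:7]=[CH2:4]>>C=C[C@H:9]1[N:2](C)[O:3][CH2:4][C@@H:7]1CC#N`. As drawn, from left to right, this step is a 1,3-dipolar cycloaddition of a nitrone to an alkene. On the left, C9 carries one hydrogen and a vinyl group, and it is double-bonded to N2. N2 bears a methyl group and the formal plus charge, and O3, single-bonded to N2, bears the formal minus charge. The second molecule is a terminal alkene: C4 is a bare methylene end, and C7 carries one hydrogen and a cyanomethyl group, whose cyano group stands one carbon away from the alkene. Two bonds form, each from one end of the nitrone to one end of the alkene: C9-C7 joins the vinyl-bearing carbon to the substituted alkene carbon, and O3-C4 joins the oxygen to the methylene end. C9-N2 drops to a single bond, and C7-C4 drops to a single bond. At the saddle point the reacting atoms form a ring of five atoms, in the endo arrangement, with cyanomethyl as the reference group. The product, `C=C[C@@H:9]1[C@@H:7](CC#N)[CH2:4][O:3][N:2]1C`, has a new five-membered ring holding N2, O3 and three carbons: C9 and C7 are stereocentres, C4 is a ring methylene on O3, and N2 and O3 carry no formal charge. In this class two molecules meet at the saddle point; level, geometries and harmonic frequencies: B3LYP-D3(BJ)/def2-SVP; ideal gases, 298.15 K, 1 atm each; barriers count from the separated molecules. A Gibbs free energy of activation adds to the electronic barrier the changes in zero-point energy, thermal enthalpy and, times minus the temperature, entropy. In electronic energy the barrier is 11.3 kcal/mol, in free energy 25.7 kcal/mol: this step's correction comes to +14.4 kcal/mol. By itself the entropy term is +13.6 kcal/mol: two molecules that moved freely are one unit at the saddle point, and that motion is now vibration. 318 steps of the class are counted: their median correction is +14.6 kcal/mol, and four of five run from +13.6 kcal/mol to +15.5 kcal/mol; this step's correction lies inside that range. A margin of 1.0 kcal/mol around the electronic barrier plus 14.6 kcal/mol took in at least four in five of these steps: keep it for a further step. Here: 25.9 kcal/mol by the sum, 25.7 kcal/mol by the calculation: 0.2 kcal/mol apart, inside the margin.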